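In the step `C[N:5](O)[C:9](=O)C[C:3](N)=[O:2]>>C[N:5](O)[C:3]1(N)C[C:9](=O)[O:2]1`, carbonyl groups sit on C9 and on C3, and one methylene group links these two carbons.

Its class: steps of two public data sets, computed anew, in which bonds between the same elements form, break and change their order in the same pattern.

What does each reacting atom carry in the reactant? C9 is the carbonyl carbon of an amide, and the nitrogen of that amide is N5. Beside C9, N5 bears a methyl group and a hydroxyl group, and it has no hydrogen of its own. C3 is the carbonyl carbon of a second amide, a primary one: it bears an amino group and the methylene group, and its double bond goes to O2. The reactant is one open chain with an amide at each end, substituted at nitrogen on one side and unsubstituted on the other.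

Which bonds change, and between which atoms? N5 parts from C9 and attaches to C3: N5-C9 breaks and N5-C3 forms. O2 stays on C3 and attaches to C9 as well: C9-O2 forms, and C3-O2 drops to a single bond. No hydrogen changes its place anywhere in the molecule.

What shape do the reacting atoms take on the way? At the saddle point, N5, C9, O2 and C3 form a ring of four atoms.

What is new in the product? It holds a four-membered lactone ring, made up of C3, O2, C9 and the methylene carbon. C3 now bears the amino group and the nitrogen N5 with its methyl and hydroxyl groups, and C9 bears O2 and its remaining carbonyl oxygen.

On geometries from B3LYP-D3(BJ)/def2-SVP throughout: electronic energies in the gas phase, with barriers from the minimum at the reactant end of the path.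

From B3LYP/def2-SVP to B3LYP-D3(BJ)/def2-SVP this step's barrier goes from 76.4 kcal/mol to 75.4 kcal/mol: by -1.0 kcal/mol.

In its class, 96 steps computed alike, the same change comes to -0.3 kcal/mol in the median and to between -1.0 kcal/mol and +0.2 kcal/mol in eight of ten: this step lies at the lower edge of that span.

A small median move, -0.3 kcal/mol: what counts on a next step of this class computed alike is the allowance, 0.7 kcal/mol around the barrier at B3LYP/def2-SVP with the median added: it held in eight of ten or more of these steps.

For this step the sum is 76.1 kcal/mol and the barrier at B3LYP-D3(BJ)/def2-SVP 75.4 kcal/mol: 0.7 kcal/mol apart, within the allowance; with nothing added the two barriers lie 1.0 kcal/mol apart; this step is itself among the 96 steps counted.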